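`C=C/[CH:8]=[C:1](CC)\[CH:2]=[CH:7]/[CH3:4]>>C=C[CH2:8]/[C:1](CC)=[CH:2]\[CH:7]=[CH2:4]`

`C=C/[CH:8]=[C:1](c1c(F)c(F)c(F)c(F)c1F)\[CH:2]=[CH:7]/[CH3:4]>>C=C[CH2:8]/[C:1](c1c(F)c(F)c(F)c(F)c1F)=[CH:2]\[CH:7]=[CH2:4]`

The two reactions drawn here belong to one class: read from left to right, each is a [1,5]-sigmatropic hydrogen shift.

One swap separates the two structures: the group on C1 is an ethyl group in the ethyl member and a pentafluorophenyl group in the pentafluorophenyl member. That second group is a benzene ring with fluorine on five carbons, bound to C1 through the remaining carbon. Everything else is shared, so I can write the rest once. Each molecule is an open-chain triene with a seven-carbon backbone. Starting at one end, a vinyl group sits on C8, C1-C8 is a double bond, C1 is joined to C2, C7-C2 is a double bond, and C7 carries the methyl carbon C4, which holds H4.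

In both reactions, H4-C4 breaks and H4-C8 forms. In the same step, C1-C8 and C7-C2 each drop to a single bond, while C2-C1 and C4-C7 each rise to a double bond.

Location of the changed group, for my notes: C1 is bonded directly to C8, the atom that gains H4, and lies three bonds from C4, the atom that loses it. C1 gains and loses no bond itself, and the group stays on it throughout.

The products are conjugated dienes, with C1 and C2 double-bonded, C7 and C4 double-bonded, and C4 now a methylene end. C8 has become a methylene carrying the vinyl group, so C1 bears an allyl group beside its ethyl or pentafluorophenyl group.

The kind of energy and the level stay the same throughout: electronic energy, at B3LYP-D3(BJ)/def2-SVP; a barrier means, for both members, the height above the reactant at its lowest located minimum; two barriers that lie 1.0 kcal/mol or less apart count as too close to call; no structure is optimised anew in the solvent model: the geometries are the gas-phase ones.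

In the gas phase the calculation gives 37.6 kcal/mol for the ethyl member and 39.0 kcal/mol for the pentafluorophenyl member: the two lie 1.4 kcal/mol apart, and the ethyl member has the lower barrier.

In a conductor-like polarizable continuum model of toluene, the ethyl member has a barrier of 37.8 kcal/mol and the pentafluorophenyl member one of 39.5 kcal/mol; between the two lies a gap of 1.7 kcal/mol, the ethyl member being the lower.

The barriers move by +0.2 kcal/mol for the ethyl member and by +0.5 kcal/mol for the pentafluorophenyl member between the gas phase and the conductor-like model of toluene; the gap between the two, counted as the pentafluorophenyl member's barrier less the ethyl member's, changes from +1.4 kcal/mol to +1.7 kcal/mol, by 0.3 kcal/mol.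

Across 155 counted pairs of 114 reactions in this class, a gap moves by 0.1 kcal/mol in the median where a barrier moves by 0.2 kcal/mol (sizes alone), and by 0.3 kcal/mol or less in eight pairs of ten; the order that is called in the gas phase, in 61 pairs, stands in the conductor-like model of toluene in 59, is turned round in none and is too close to call in 2; the count takes in this pair too.

With a further pair of the class in view, the gap in the conductor-like model of toluene is usually found within 0.3 kcal/mol of the gap in the gas phase; against a gap's 0.1 kcal/mol, a barrier's own median move is 0.2 kcal/mol: twice as much or more; the 0.3 kcal/mol comes from the spread of the gaps' moves and says nothing of the error of the continuum model.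

The gap of this pair moves by 0.3 kcal/mol, which lies within the 0.3 kcal/mol that covers eight cases of ten; and the order stands: the lower barrier is the ethyl member's in the gas phase and in the conductor-like model of toluene.

How often such an estimate holds was counted on some computed cases of the class; for further cases it may hold less often.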